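The bonds to make and break are named in `CCC[C:6]#[N+:10][CH-:7]/[CH:8]=[CH:9]\[CH3:2]>>CCC/[CH:6]=[N:10]/[CH:7]=[CH:8]\[CH:9]=[CH2:2]`: H2-C6 forms and H2-C2 breaks.

The step drawn here, read from left to right, is a [1,6] shift of hydrogen from a methyl group, cis to the dipole on the far carbon of the vinyl group, to the nitrile carbon of a C-vinyl nitrile ylide, giving a 2-azatriene.

What does the reactant carry at its reacting atoms? N10 bears the positive charge and is triple-bonded to C6, which has a propyl chain as its other substituent. C7 bears the negative charge and one hydrogen. C2 is the methyl carbon on C9, and H2 is one of its three hydrogens.

What does the product carry there? It is a neutral chain with no formal charge on any atom. C6 bears the former H2 and the propyl chain and is double-bonded to N10, and C2 is a methylene end with two hydrogens.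

What becomes of the carbon chain between C2 and C7? C2-C9 rises to a double bond, C8-C7 rises to a double bond, and C9-C8 drops to a single bond.

The comparison is of electronic energies in the gas phase; by reaction energy is meant the difference between the reactant and the product, each at its lowest located minimum; both levels are run on one set of geometries, from B3LYP-D3(BJ)/def2-SVP.

For this step the calculation gives a reaction energy of -24.2 kcal/mol at B3LYP-D3(BJ)/def2-SVP and of -28.5 kcal/mol at ωB97M-V/def2-TZVP: a shift of -4.3 kcal/mol.

In this class, with 166 steps counted, the same change of level shifts the reaction energy by -4.0 kcal/mol in the median, by -5.5 kcal/mol to -2.6 kcal/mol in eight of ten; this step is among those counted and lies inside that span.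

For a further step in this class, its reaction energy at B3LYP-D3(BJ)/def2-SVP less 4.0 kcal/mol stands for the one at ωB97M-V/def2-TZVP; 1.5 kcal/mol is the margin (how far that span reaches from its median); it is the shift's spread that the margin measures: how near either level comes to the true value is another matter.

Worked on this step, -24.2 kcal/mol less 4.0 kcal/mol makes -28.2 kcal/mol; the value computed at ωB97M-V/def2-TZVP is -28.5 kcal/mol; the difference, 0.3 kcal/mol, is inside the margin; if the 4.0 kcal/mol is left out, the gap comes to 4.3 kcal/mol.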